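`[H]/N=[C:6](/C[C:7](=O)[O:2]C)[NH2:3]`

Notes to self on this swap. C6 carries a doubly bonded nitrogen and the amino nitrogen N3. C7 carries a carbonyl oxygen and the methoxy oxygen O2. One methylene links C6 and C7, so only one atom stands between the two reacting carbons. The reaction as drawn: `[H]/N=[C:6](/C[C:7](=O)[O:2]C)[NH2:3]>>[H]/N=[C:6](/C[C:7](=O)[NH2:3])[O:2]C`.

The two sides differ in four bonds: C7-N3 forms, C6-O2 forms, C7-O2 breaks and C6-N3 breaks. So N3 and O2 swap carbons, and at the transition state the reacting atoms form a ring of four atoms.

The forecaster reasoned that N3 and O2 would both have to bridge C6 and C7 at once, with no catalyst or solvent to help. The forecaster judged that such a small-ring double transfer would be expensive. On the sequence, the forecaster reasoned that N3 would be the nucleophilic end and C7 the electrophilic site. N3 should swing onto C7 while C7-O2 stays intact and C6-N3 only loosens. Once C7 is tetrahedral, O2 should become a leaving group that C6 could capture, and C6-N3 would let go after that. The forecaster concluded that C7-N3 would form earlier than C7-O2 breaks. The path should then run in two stages through a single saddle point: addition of N3 to C7, then extrusion of O2 toward C6 with loss of N3 from C6. The forecaster expected the saddle point to come where the first bond is largely made and the second exchange is only beginning, which would make the transition state central.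

Now the calculation. For the energies, barriers are counted from the minimum at the reactant end of the path; unless something else is named they are given in electronic energy, in the gas phase, at B3LYP-D3(BJ)/def2-SVP. For the bonds, bond orders are Wiberg bond orders in the IAO basis.

Look at C7-N3 and C7-O2 on the way up. 26% into the stretch of the path in which the bonds change, the electronic energy at B3LYP-D3(BJ)/def2-SVP in the gas phase stands at 57.2 kcal/mol above the minimum at the reactant end of the path; C7-N3 is 1.96 Å long (bond order 0.30), C6-O2 is 2.37 Å long (0.04), C7-O2 is 1.66 Å long (0.67), C6-N3 is 1.47 Å long (0.94).

Where does the transition state lie? The transition state comes at 57% of the stretch of the path in which the bonds change. The blind forecast that the transition state would be central holds: the four forming and breaking bonds have made 53% of their change in bond order at the transition state, on average: by that measure (under 40% early, over 60% late) it is central; where it lies on the way, in per cent of the stretch, is another measure.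

How high is it? The calculation gives an 80.1 kcal/mol barrier in electronic energy above the minimum at the reactant end of the path at ωB97M-V/def2-TZVP//B3LYP-D3(BJ)/def2-SVP in the gas phase. Right beside it stands a 78.6 kcal/mol barrier in electronic energy above the minimum at the reactant end of the path at B3LYP-D3(BJ)/def2-SVP in the gas phase. The blind forecast of 48.0 kcal/mol for the barrier in electronic energy above the minimum at the reactant end of the path at B3LYP-D3(BJ)/def2-SVP in the gas phase was 30.6 kcal/mol too low.

Do the bonds change together or one after the other? Along the path C6-O2 lags behind C7-O2, and along the path C6-N3 lags behind C7-O2. Now C7-N3 against C7-O2. The blind forecast that C7-N3 would change before C7-O2 along the path stays open: the calculation does not settle it. The forecast that the path would run in two stages does not hold: along the path the bonds change in one stage.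

Next, the two bonds at C6, C6-O2 and C6-N3. 100% into the stretch of the path in which the bonds change, the electronic energy at B3LYP-D3(BJ)/def2-SVP in the gas phase stands at 18.7 kcal/mol above the minimum at the reactant end of the path; C7-N3 is 1.39 Å long (bond order 1.15), C6-O2 is 1.39 Å long (0.96), C7-O2 is 2.53 Å long (0.01), C6-N3 is 2.42 Å long (0.02). The point at 100% of that stretch is not the path's end: its energy stands 21.8 kcal/mol above the minimum at the product end of the path. The step as drawn has a reaction energy in electronic energy between the minima at the two ends of the path at B3LYP-D3(BJ)/def2-SVP in the gas phase that comes to -3.1 kcal/mol.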